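In `[CH:1]#[N+:4][CH2-:7].CO[C:2](C)=[CH2:5]>>CO[C@@:2]1(C)[CH2:7][N:4]=[CH:1][CH2:5]1`, the groups at the reacting atoms can be read off the drawing. C2 bears a methoxy group and a methyl group, and C5, the other alkene carbon, is a methylene end with two hydrogens and no other substituent. On the ylide, C1 carries one hydrogen and C7 two hydrogens, and neither carbon bears any further group. As drawn, from left to right, this step is a 1,3-dipolar cycloaddition of a nitrile ylide to an alkene.

The ylide is a chain of three heavy atoms, C1, N4 and C7, with a triple bond between C1 and N4 and a single bond between N4 and C7. Its formal charges as drawn are plus on N4 and minus on C7, and the molecule is neutral overall. In the alkene, a double bond joins C2 and C5, and the oxygen of the methoxy group is attached directly to C2. The new bonds run between the ends of the ylide and the ends of the alkene. C1-C5 forms between the hydrogen-bearing carbon of the ylide and the methylene end of the alkene. C7-C2 forms between the methylene carbon of the ylide and the substituted alkene carbon. C5-C2 drops to a single bond. No atom leaves, and the product holds every atom of both reactants. C1, N4, C7, C2 and C5 make up a five-membered ring in the product, and counting round it from C2 gives C7, N4, C1, C5 and back to C2. Within this ring, C1 and N4 are joined by a double bond, against the triple bond of the drawn ylide, and N4-C7 is drawn as a single bond on both sides of the arrow. The formal charges are gone from the product. C1 still carries its one hydrogen, and C5 and C7 are ring methylene carbons, both of them neighbours of C2. The methoxy group and the methyl group stay on C2, which has four different substituents: these two groups, C7 and C5. It is drawn with one defined configuration.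

How far a bond has come means the share that it has made of its change in Wiberg bond order between the path's two ends; energies are electronic, at B3LYP-D3(BJ)/def2-SVP, in the gas phase, counted from the complex of the two partners. The barrier comes to 17.8 kcal/mol, the reaction energy to -58.1 kcal/mol. The saddle point has C1-C5 at 2.37 Å (bond order 0.29) and C7-C2 at 2.39 Å (bond order 0.27). The 166 steps of its class, computed alike, have a median of 23% for how far the two forming bonds have come at the saddle point, and eight of ten lie between 17% and 27%; here it is 28% on the mean: this step lies at the upper edge of that span, within a point of its end. Of these steps the half with a reaction energy of -61.9 kcal/mol or under has its saddle points at a median of 22%, the other half at 24%: in this class the bonds have come less far at the saddle points of the more downhill steps; this step is of the less downhill half. Three classes computed alike, in the order of their median reaction energies, each with that median and with the median of how far the bonds have come at its saddle points: this step's class, 166 steps: -61.9 kcal/mol, 23%; a [3,3]-sigmatropic rearrangement of an allylic imidate to an amide (the Overman type), 90 steps: -19.1 kcal/mol, 45%; a loss of dinitrogen from a 2,5-disubstituted tetrazole to a nitrile imine, 74 steps: +20.4 kcal/mol, 68%. In this step's class the bonds have come within 6 points of the class's median in eight of ten or more of the steps: so much to allow for on a next step of the class; less far the more downhill that next step is. On the same geometries the more reliable ωB97M-V/def2-TZVP gives this step a reaction energy of -66.4 kcal/mol. At ωB97M-V/def2-TZVP the median reaction energy for this step's class would be about -70 kcal/mol in place of -61.9 kcal/mol.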